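Groups at the reacting atoms in `[CH2:8]=[S+:1][O-:7].c1cncc(C[C:4]#[CH:9])c1>>c1cncc(C[C:4]2=[CH:9][O:7][S:1][CH2:8]2)c1`: on the sulfine side, C8 is a methylene end, double-bonded to S1, which carries the formal plus charge and is bonded to O7, which carries the formal minus charge. On the alkyne side, C9 is the terminal carbon and bears one hydrogen, while C4 bears a methylene linker that leads to the three-position of a pyridine ring.

The step drawn here, read from left to right, is a 1,3-dipolar cycloaddition of a sulfine (a thiocarbonyl oxide) to an alkyne.

Two bonds form, each joining an end of the sulfine to an alkyne carbon. C8-C4 links the methylene end to the substituted alkyne carbon, and O7-C9 links the oxygen to the carbon bearing the hydrogen. C8-S1 drops to a single bond. C4-C9 is drawn triple in the alkyne and double in the product. The product is a neutral five-membered ring running C4, C9, O7, S1, C8, with S1-O7 as its oxygen-sulfur link. Its ring alkene carbon C4 bears the linker to the pyridine.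

The zero of every barrier is the separated molecules; the barriers told here are electronic energies, all at B3LYP-D3(BJ)/def2-SVP; a solvent model enters by single points alone, on the geometries optimised in the gas phase. For this step the calculation gives a barrier of 12.0 kcal/mol in the gas phase and of 13.4 kcal/mol in a conductor-like polarizable continuum model of toluene: the change of medium shifts the barrier by +1.4 kcal/mol. Taking the 695 counted steps of the class together, the shift of the barrier has +1.7 kcal/mol as its median and +0.9 kcal/mol to +2.3 kcal/mol as the span of eight in ten; this step belongs to those counted and lies within that span. For a further step that belongs to this class, the barrier in the gas phase plus 1.7 kcal/mol serves as the estimate of the one in the conductor-like model of toluene, the margin being 0.8 kcal/mol, the span's greatest distance from the median; such a margin leaves the continuum model's own error aside. On the present step 12.0 kcal/mol plus 1.7 kcal/mol comes out at 13.7 kcal/mol, beside 13.4 kcal/mol computed in the conductor-like model of toluene; the two lie 0.3 kcal/mol apart, inside the margin; had nothing been added, 1.4 kcal/mol would lie between the two. The def2-SVP basis is too small for the bonds of oxidised sulfur. On the same geometries the more reliable ωB97M-V/def2-TZVP gives this step a gas-phase barrier of 22.6 kcal/mol.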